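`C=C[N:1]=[N+:4]=[N-:2].Clc1ccc([C:6]#[CH:7])cc1`

What does replacing the vinyl group on N1 of an azide by an ethyl group do to the step in which that azide adds across a chlorophenyl alkyne?

The vinyl member is drawn as `C=C[N:1]=[N+:4]=[N-:2].Clc1ccc([C:6]#[CH:7])cc1>>C=C[n:1]1[n:4][n:2][cH:7][c:6]1-c1ccc(Cl)cc1`, and the ethyl member starts from `CC[N:1]=[N+:4]=[N-:2]` and the same alkyne. In both members N1 carries the varied group, N2 is the far end of the azide, C6 bears the chlorophenyl ring and C7 bears a hydrogen. N1-C6 forms and N2-C7 forms, and a ring of five atoms closes. The change therefore sits directly on an atom that forms a new bond.

The forecaster reasoned that a vinyl group on N1 would conjugate with the azide and stabilise the separated molecule. From the structures one would expect the azide to bend at the transition state, and part of that stabilisation would be lost there. The ethyl group was thought to leave the azide much like a plain alkyl azide. The forecaster argued that the vinyl group would also lower the azide's donor orbital and weaken its main interaction with the alkyne, but that premise is mistaken, since a conjugated vinyl group raises the azide's highest occupied orbital. On the forecaster's reasoning, both effects should be small. The forecaster expected the ethyl azide to have the lower barrier, and it guessed the size of the gap as well.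

Energies are given in electronic energy at ωB97M-V/def2-TZVP//B3LYP-D3(BJ)/def2-SVP in the gas phase, unless something else is named, and a barrier is counted from the separated molecules. On the direction: the blind forecast that the ethyl member would have the lower barrier holds: the barrier in electronic energy above the separated molecules at ωB97M-V/def2-TZVP//B3LYP-D3(BJ)/def2-SVP in the gas phase for the ethyl member, 18.3 kcal/mol, is lower than that for the vinyl member, 20.0 kcal/mol. The blind forecast of 1.5 kcal/mol for the gap by which the ethyl member would lie below the other, both barriers taken in electronic energy above the separated molecules at ωB97M-V/def2-TZVP//B3LYP-D3(BJ)/def2-SVP in the gas phase, came out 0.2 kcal/mol too small, which counts as a hit. In the calculation, the barrier in electronic energy above the separated molecules at ωB97M-V/def2-TZVP//B3LYP-D3(BJ)/def2-SVP in the gas phase of the ethyl member lies 1.7 kcal/mol below that of the vinyl member.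

Now the two transition states. Charges are IAO charges and bond orders are Wiberg bond orders in the IAO basis, at B3LYP-D3(BJ)/def2-SVP. The bond at the atom that carries the varied group is N1-C6. In the optimised structures, N1-C6 at the transition state of the ethyl member, 2.23 Å, is shorter than that bond at the transition state of the vinyl member, 2.27 Å. The bond at the other end of the azide is N2-C7. For this bond, N2-C7 at the transition state of the vinyl member, 2.09 Å, is shorter than that bond at the transition state of the ethyl member, 2.13 Å.

Each member can then be read on its own. In the vinyl case, N1-C6 at the transition state of the vinyl member, 2.27 Å, is longer than N2-C7, 2.09 Å. In the ethyl case, N1-C6 at the transition state of the ethyl member, 2.23 Å, is longer than N2-C7, 2.13 Å, and N2-C7 and N1-C6 are about equally far along at the transition state of the ethyl member. As for the position on the path, the transition state is early in both members.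

Then the charges on the reacting atoms. At the two azide ends, the charge on N1 at the transition state of the ethyl member, -0.21 e, is more negative than that at the transition state of the vinyl member, -0.18 e, and the charge on N2 at the transition state of the ethyl member, -0.16 e, is more negative than that at the transition state of the vinyl member, -0.13 e. At the alkyne end, the charge on C7 at the transition state of the vinyl member, -0.21 e, and that at the transition state of the ethyl member, -0.21 e, are about the same.

The step ends at the ring products, `C=Cn1nncc1-c1ccc(Cl)cc1` and `CCn1nncc1-c1ccc(Cl)cc1`. For these, the reaction energy in electronic energy between the separate, relaxed molecules of the two sides at ωB97M-V/def2-TZVP//B3LYP-D3(BJ)/def2-SVP in the gas phase for the ethyl member, -74.3 kcal/mol, is lower than that for the vinyl member, -70.7 kcal/mol.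

For comparison, the barrier in electronic energy above the separated molecules at B3LYP-D3(BJ)/def2-SVP in the gas phase for the vinyl member, 13.5 kcal/mol, and that for the ethyl member, 12.7 kcal/mol, are about the same.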